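`Br[C:9]#[N+:1][O-:8].C=CCN1C(=O)[CH:7]=[CH:5]C1=O`

Take C9-C7 and O8-C5, the two bonds you have to make, and look for them in the reaction as drawn: `Br[C:9]#[N+:1][O-:8].C=CCN1C(=O)[CH:7]=[CH:5]C1=O>>C=CCN1C(=O)[C@H:7]2[C:9](Br)=[N:1][O:8][C@H:5]2C1=O`. As drawn, from left to right, this step is a 1,3-dipolar cycloaddition of a nitrile oxide to an alkene.

What are you looking at on the left? The nitrile oxide, `[O-:8][N+:1]#[C:9]Br`, is a chain of four atoms: a bromine on C9, C9 joined to N1 by a triple bond, and N1 joined to O8. N1 carries the formal plus charge and O8 the formal minus charge. The alkene partner, `C=CCN1C(=O)[CH:7]=[CH:5]C1=O`, has a ring of five atoms: the ring nitrogen, two carbonyl carbons, and C5 and C7, which share a double bond. Each of C5 and C7 bears one hydrogen and is attached to one carbonyl carbon. The ring nitrogen carries an allyl group, whose terminal double bond stands outside the reacting atoms and is drawn unchanged in the product.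

What has to happen at the reacting atoms? C9 bonds to C7, and O8 bonds to C5. C9-N1 drops from a triple to a double bond, and C7-C5 drops to a single bond. Does any bond break outright? As drawn, none does: each reacting atom stays attached to the neighbours it had. At the saddle point, C9, N1, O8, C5 and C7 form a ring of five atoms.

And what is new in the product, `C=CCN1C(=O)[C@H:7]2[C:9](Br)=[N:1][O:8][C@H:5]2C1=O`? You now have a second five-membered ring, fused to the imide ring along C7-C5, and the formal charges are gone. C9 bears the bromine and a double bond to N1, C7 bears a hydrogen and the bond to C9, and C5 bears a hydrogen and the bond to O8.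

The geometries come from B3LYP-D3(BJ)/def2-SVP; the barriers, electronic energies in the gas phase, count from the complex of the two partners. The two molecules first bind to a complex that lies 8.1 kcal/mol below them at B3LYP-D3(BJ)/def2-SVP; from the separated molecules the saddle point stands at 1.1 kcal/mol: the barriers here count from the complex, where the climb starts. Keep basis-set superposition in mind: with a double-zeta basis, partners that sit close use each other's basis functions, so the complex and the saddle point both come out a few kcal/mol too low relative to the separated molecules. This step's barrier reads 9.2 kcal/mol at B3LYP-D3(BJ)/def2-SVP and 12.4 kcal/mol at ωB97M-V/def2-TZVP, a move by +3.2 kcal/mol. For that change the class's median is +2.7 kcal/mol over 1,474 steps computed alike; eight of ten lie between +1.7 kcal/mol and +3.5 kcal/mol; this step lies inside that span. In eight of ten or more of these steps the class's median, added to the barrier at B3LYP-D3(BJ)/def2-SVP, gave the barrier at ωB97M-V/def2-TZVP to within 1.0 kcal/mol: on a next step of the class computed alike allow for that much. For this step too the sum came within the allowance: 11.9 kcal/mol, 0.5 kcal/mol from its barrier at ωB97M-V/def2-TZVP; taken as it is, the barrier at B3LYP-D3(BJ)/def2-SVP misses that at ωB97M-V/def2-TZVP by 3.2 kcal/mol; this step is one of the 1,474 steps counted.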